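Problem. The five-membered ring of `CC1(C(=O)O)NNC(=O)O1` opens to the chain `CC(=O)NNC(=O)C(=O)O` in one step: `C[C:6]1([C:5](=O)O)NN[C:2](=O)[O:7]1>>C[C:6](NN[C:2](=O)[C:5](=O)O)=[O:7]`. How high is the barrier above the reactant, and what is the reaction energy? The convention of the answer is as follows. Bond orders (Wiberg, IAO basis) and IAO charges are ours, at B3LYP-D3(BJ)/def2-SVP on the geometries of the RGD1 data set. The saddle point and the energies are that set's own: electronic energies at B3LYP-D3/TZVP in the gas phase, each side as the set optimised it. The set assigned the saddle point to this reaction with a trained classifier, and it reports no path followed from it at a DFT level.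

Solution. In the reactant, C6 carries a methyl group, the carboxyl carbon C5, a ring nitrogen and the ring oxygen O7, and O7 is bonded to the ring carbonyl carbon C2. In the product, C5 is bonded to C2, and C6 is an acetyl carbon. Between the two drawings C5-C2 forms, C5-C6 breaks, C2-O7 breaks, and C6-O7 rises to a double bond. The reacting atoms C6, C5, C2 and O7 form a ring of four atoms at the transition state.

The forecaster reasoned that this four-centred arrangement pinches the angles at C5, and that C5 would have to keep partial bonds to two carbons at once. It reasoned that a migrating carbonyl carbon has no empty orbital placed to bridge well (a mistaken premise, since the empty carbonyl π* orbital can help such a carbon bridge), and that the ring carbon-oxygen bond to be broken is strong. A demanding climb was therefore expected. The forecaster thought that the carbonyl developing at C6 weakens C5-C6, so the breaking bond was expected to be the more stretched of the two contacts of C5.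

For the climb the calculation gives a barrier of 67.7 kcal/mol above the reactant. On this height: the blind forecast of 45.0 kcal/mol for the barrier lies 22.7 kcal/mol under the calculated value. The balance between the two sides is a reaction energy of -12.2 kcal/mol. The back reaction has a reverse barrier of 79.9 kcal/mol above the product.

The next question is how C5 is placed between its two carbon neighbours. The calculated geometry shows C5-C2 at 2.21 Å and C5-C6 at 2.31 Å and C2-O7 at 1.56 Å at the transition state. On the forming bond: the forecast of 1.95 Å for C5-C2 is 0.26 Å shorter than the calculated value. On the breaking carbon-carbon bond: the forecast of 2.15 Å for C5-C6 is 0.16 Å shorter than the calculated value. On the bond orders of the two breaking bonds: the bond order of C2-O7 at the transition state, 0.67, is larger than that of C5-C6, 0.22.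

In short: a barrier of 67.7 kcal/mol above the reactant at B3LYP-D3/TZVP; a reaction energy of -12.2 kcal/mol at B3LYP-D3/TZVP.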